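The ring in which the bonds change, at the saddle point of `C/[N:8]=[N+:9](\C)[N-:5]c1ccccc1F.C[C:2]#[CH:4]>>C[N:8]1[N:9](C)[N:5](c2ccccc2F)[C:2](C)=[CH:4]1`, holds five reacting atoms: N8, N9 and N5 from one molecule, C2 and C4 from the other. As drawn, from left to right, this step is a 1,3-dipolar cycloaddition of an azimine to an alkyne.

Take the left side atom by atom. In `C/[N:8]=[N+:9](\C)[N-:5]c1ccccc1F` the chain runs N8, N9, N5. N8 and N9 each carry a methyl group, N9 bears the formal positive charge, and N5 bears the formal negative charge and a phenyl ring with fluorine next to the point of attachment. In `[CH:4]#[C:2]C` C2 carries a methyl group and C4 a hydrogen. Two bonds form: N8-C4 and N5-C2. In `C[C:2]1=[CH:4][N:8](C)[N:9](C)[N:5]1c1ccccc1F` N8-N9 drops to a single bond, and C4-C2, triple on the left, is drawn as a double bond. The formal charges are gone on the right, where a ring of five atoms is drawn.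

The saddle point and the minima on both sides were optimised at B3LYP-D3(BJ)/def2-SVP, in the gas phase. Every other level here is a single point on those structures. Anyone planning this reaction wants a figure for the climb. How high is it at the geometry's own level? And how far does that figure differ at the other levels, on the very same structures? Barriers are counted from the separated molecules; unless something else is named they are given in electronic energy, in the gas phase, at B3LYP-D3(BJ)/def2-SVP.

Five other levels stand beside it, so start with what each one does to the barrier. For the first single point, going from B3LYP-D3(BJ)/def2-SVP to B3LYP/6-31G(d)//B3LYP-D3(BJ)/def2-SVP, in electronic energy in the gas phase, raises the barrier, counted from the separated molecules, by 7.9 kcal/mol. The second keeps that basis set: going from B3LYP-D3(BJ)/def2-SVP to M06-2X/6-31G(d)//B3LYP-D3(BJ)/def2-SVP, in electronic energy in the gas phase, raises the barrier, counted from the separated molecules, by 1.1 kcal/mol. The third keeps the functional of the second and takes another basis set: going from B3LYP-D3(BJ)/def2-SVP to M06-2X/def2-TZVP//B3LYP-D3(BJ)/def2-SVP, in electronic energy in the gas phase, raises the barrier, counted from the separated molecules, by 5.5 kcal/mol. The fourth shares its basis set with the geometry's own level: going from B3LYP-D3(BJ)/def2-SVP to PBE0-D3(BJ)/def2-SVP//B3LYP-D3(BJ)/def2-SVP, in electronic energy in the gas phase, moves the barrier, counted from the separated molecules, by 0.9 kcal/mol, which counts as about the same. For the fifth, going from B3LYP-D3(BJ)/def2-SVP to ωB97M-V/def2-TZVP//B3LYP-D3(BJ)/def2-SVP, in electronic energy in the gas phase, raises the barrier, counted from the separated molecules, by 4.4 kcal/mol.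

Now the barriers themselves, in that same order, with the geometry's own level at the head. The step carries a barrier of 12.6 kcal/mol in electronic energy above the separated molecules at B3LYP-D3(BJ)/def2-SVP in the gas phase. Next comes a barrier of 20.5 kcal/mol in electronic energy above the separated molecules at B3LYP/6-31G(d)//B3LYP-D3(BJ)/def2-SVP in the gas phase. The second single point has a barrier of 13.7 kcal/mol in electronic energy above the separated molecules at M06-2X/6-31G(d)//B3LYP-D3(BJ)/def2-SVP in the gas phase. The third has a barrier of 18.1 kcal/mol in electronic energy above the separated molecules at M06-2X/def2-TZVP//B3LYP-D3(BJ)/def2-SVP in the gas phase. The fourth has a barrier of 11.7 kcal/mol in electronic energy above the separated molecules at PBE0-D3(BJ)/def2-SVP//B3LYP-D3(BJ)/def2-SVP in the gas phase. The fifth has a barrier of 17.0 kcal/mol in electronic energy above the separated molecules at ωB97M-V/def2-TZVP//B3LYP-D3(BJ)/def2-SVP in the gas phase.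

What separates the two ends of the step? The calculation gives a -54.0 kcal/mol reaction energy in electronic energy between the separate, relaxed molecules of the two sides at B3LYP-D3(BJ)/def2-SVP in the gas phase. The first single point comes with a -45.4 kcal/mol reaction energy in electronic energy between the separate, relaxed molecules of the two sides at B3LYP/6-31G(d)//B3LYP-D3(BJ)/def2-SVP in the gas phase. The second comes with a -58.8 kcal/mol reaction energy in electronic energy between the separate, relaxed molecules of the two sides at M06-2X/6-31G(d)//B3LYP-D3(BJ)/def2-SVP in the gas phase. The third comes with a -52.1 kcal/mol reaction energy in electronic energy between the separate, relaxed molecules of the two sides at M06-2X/def2-TZVP//B3LYP-D3(BJ)/def2-SVP in the gas phase. The fourth comes with a -61.7 kcal/mol reaction energy in electronic energy between the separate, relaxed molecules of the two sides at PBE0-D3(BJ)/def2-SVP//B3LYP-D3(BJ)/def2-SVP in the gas phase. The fifth comes with a -55.7 kcal/mol reaction energy in electronic energy between the separate, relaxed molecules of the two sides at ωB97M-V/def2-TZVP//B3LYP-D3(BJ)/def2-SVP in the gas phase.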